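Before any number, what do the drawn structures say? In `C=C[C:2]#[N+:9][O-:7]` the carbon C2 bears a vinyl group and is triply bonded to N9, which carries a formal positive charge; O7, attached to N9, carries the formal negative one. In `C[N:5](C)/[CH:8]=[CH:4]/C=O` the carbon C8 bears the dimethylamino nitrogen N5, and its neighbour C4 bears the aldehyde group. The product `C=C[C:2]1=[N:9][O:7][C@H:4](C=O)[C@H:8]1[N:5](C)C` holds a five-membered ring. To reach it, C2-C8 forms and O7-C4 forms. C2-N9 drops to a double bond, and C8-C4 drops to a single bond. At the saddle point five of the six labelled atoms form a ring; N5 stands outside it, attached to C8.

What has to be fixed before an energy means anything? The convention: unless something else is named, an energy here is an electronic energy at B3LYP-D3(BJ)/def2-SVP in the gas phase, and a barrier is counted from the separated molecules. The saddle point and the minima on both sides were optimised at that level; every other level named below is a single point on those geometries.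

How high is the barrier, and how far does the answer depend on the level that is asked? For the geometry's own level the calculation finds a barrier in electronic energy above the separated molecules at B3LYP-D3(BJ)/def2-SVP in the gas phase that comes to 17.0 kcal/mol. The same question put to the next level returns a barrier in electronic energy above the separated molecules at B3LYP-D3(BJ)/def2-TZVP//B3LYP-D3(BJ)/def2-SVP in the gas phase that comes to 20.5 kcal/mol. Then comes a second family of levels, which starts with a barrier in electronic energy above the separated molecules at M06-2X/6-31G(d)//B3LYP-D3(BJ)/def2-SVP in the gas phase that comes to 20.1 kcal/mol. Next in that family stands a barrier in electronic energy above the separated molecules at M06-2X/6-311+G(d,p)//B3LYP-D3(BJ)/def2-SVP in the gas phase that comes to 22.5 kcal/mol. Its third entry is a barrier in electronic energy above the separated molecules at M06-2X/def2-TZVP//B3LYP-D3(BJ)/def2-SVP in the gas phase that comes to 25.2 kcal/mol. One level remains, and it yields a barrier in electronic energy above the separated molecules at ωB97X-D/6-311+G(d,p)//B3LYP-D3(BJ)/def2-SVP in the gas phase that comes to 21.9 kcal/mol.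

What does the ring closure return in energy? At the starting level the computed answer is a reaction energy in electronic energy between the separate, relaxed molecules of the two sides at B3LYP-D3(BJ)/def2-SVP in the gas phase that comes to -26.6 kcal/mol. The second level has a reaction energy in electronic energy between the separate, relaxed molecules of the two sides at B3LYP-D3(BJ)/def2-TZVP//B3LYP-D3(BJ)/def2-SVP in the gas phase that comes to -22.8 kcal/mol. In the same order as above there follow a reaction energy in electronic energy between the separate, relaxed molecules of the two sides at M06-2X/6-31G(d)//B3LYP-D3(BJ)/def2-SVP in the gas phase that comes to -39.4 kcal/mol, and then a reaction energy in electronic energy between the separate, relaxed molecules of the two sides at M06-2X/6-311+G(d,p)//B3LYP-D3(BJ)/def2-SVP in the gas phase that comes to -35.0 kcal/mol. After these come a reaction energy in electronic energy between the separate, relaxed molecules of the two sides at M06-2X/def2-TZVP//B3LYP-D3(BJ)/def2-SVP in the gas phase that comes to -32.0 kcal/mol. The remaining value is a reaction energy in electronic energy between the separate, relaxed molecules of the two sides at ωB97X-D/6-311+G(d,p)//B3LYP-D3(BJ)/def2-SVP in the gas phase that comes to -32.6 kcal/mol.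

A sceptic still wants each barrier set against the geometry's own level, one level at a time. Going from B3LYP-D3(BJ)/def2-SVP to B3LYP-D3(BJ)/def2-TZVP//B3LYP-D3(BJ)/def2-SVP, in electronic energy in the gas phase, raises the barrier, counted from the separated molecules, by 3.5 kcal/mol. Going from B3LYP-D3(BJ)/def2-SVP to M06-2X/6-31G(d)//B3LYP-D3(BJ)/def2-SVP, in electronic energy in the gas phase, raises the barrier, counted from the separated molecules, by 3.2 kcal/mol. Going from B3LYP-D3(BJ)/def2-SVP to M06-2X/6-311+G(d,p)//B3LYP-D3(BJ)/def2-SVP, in electronic energy in the gas phase, raises the barrier, counted from the separated molecules, by 5.5 kcal/mol. Going from B3LYP-D3(BJ)/def2-SVP to M06-2X/def2-TZVP//B3LYP-D3(BJ)/def2-SVP, in electronic energy in the gas phase, raises the barrier, counted from the separated molecules, by 8.2 kcal/mol. As for the remaining level, going from B3LYP-D3(BJ)/def2-SVP to ωB97X-D/6-311+G(d,p)//B3LYP-D3(BJ)/def2-SVP, in electronic energy in the gas phase, raises the barrier, counted from the separated molecules, by 4.9 kcal/mol. Outside that comparison, ωB97M-V/def2-TZVP, which benchmarks usually find more accurate, gives this step a barrier of 21.1 kcal/mol and a reaction energy of -36.8 kcal/mol on the same geometries.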